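How high is the barrier for this step, and what does its transition state look like, if all I have to start from are the two structures?

Take it slowly, and begin with what the forecaster had in hand. It could see the structures, the bonds that change, the level and the medium. It could see no number of any calculation, so every height and distance had to be reasoned toward. Here is the reaction as drawn: `C[C:6](C)(/[CH:9]=[CH:5]/c1cc(F)cc(F)c1)[O:7][C:1]#[N:2]>>C[C:6](C)=[CH:9][C@H:5](c1cc(F)cc(F)c1)[N:2]=[C:1]=[O:7]`. As drawn, from left to right, this step is a [3,3]-sigmatropic rearrangement of an allylic cyanate or thiocyanate to an isocyanate or isothiocyanate.

Now read the drawing from left to right. On the left, C6 bears two methyl groups and O7. O7 is joined to C1, and C1 carries N2 through a triple bond. C6 is also joined to C9, and C9 has a double bond to C5, which bears a phenyl ring with two fluorines. On the right, C5 bears N2, C1 stands between N2 and O7 with a double bond to each, and C6 has a double bond to C9. So N2-C5 forms and O7-C6 breaks in the same step. C6-C9 rises to a double bond, and C9-C5 drops to a single bond.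

From there the forecaster built its case. The forecaster argued that a tertiary C6 should let O7-C6 break with ease. The forecaster expected the new trisubstituted double bond at C6-C9 to help already at the transition state. The forecaster thought the aryl group on C5 should ease the new bond to nitrogen. The forecaster judged that the two fluorines would alter this only modestly. The forecaster concluded that these helpers should bring the barrier down. The forecaster reasoned that the step would be strongly exergonic, and that cleavage at C6 would lead bond formation at C5. It concluded that the transition state would be early. It expected a long N2-C5 that was only partly formed, and it expected an O7-C6 bond stretched but close to its equilibrium length.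

Turn now to the calculation, and to the height of the barrier. Unless the sentence names something else, read every energy as electronic energy at ωB97M-V/def2-TZVP on geometries from B3LYP-D3(BJ)/def2-SVP in the gas phase and every barrier as measured from the reactant at its lowest located minimum. On the geometries optimised at B3LYP-D3(BJ)/def2-SVP, the saddle point's and those of the minima on both sides, the barrier in electronic energy above the reactant at its lowest located minimum in the gas phase comes to 9.5 kcal/mol at B3LYP-D3(BJ)/def2-SVP, 7.2 kcal/mol at B3LYP-D3(BJ)/def2-TZVP, 13.1 kcal/mol at PBE0-D3(BJ)/def2-SVP, 16.8 kcal/mol at ωB97X-D/def2-SVP and 15.7 kcal/mol at ωB97M-V/def2-TZVP. The blind forecast of 22.0 kcal/mol for the barrier in electronic energy above the reactant at its lowest located minimum at ωB97M-V/def2-TZVP//B3LYP-D3(BJ)/def2-SVP in the gas phase proved 6.3 kcal/mol too high. For the step as a whole the calculation gives a reaction energy of -21.2 kcal/mol at ωB97M-V/def2-TZVP//B3LYP-D3(BJ)/def2-SVP in the gas phase, in electronic energy, between the reactant and the product, each at its lowest located minimum.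

Next come the two bonds that are drawn as changing. On the breaking side the path begins with O7-C6 measuring 1.51 Å at the reactant end of the path and passes through O7-C6 measuring 2.18 Å at the transition state. The forecast of 1.90 Å for O7-C6 proved 0.28 Å too short. On the forming side the path closes with N2-C5 measuring 1.45 Å at the product end of the path and comes through N2-C5 measuring 2.57 Å at the transition state. The forecast of 2.30 Å for N2-C5 proved 0.27 Å too short.

That leaves the look of the transition state, and for this we need electrons as well as distances. One convention comes with them: charges are IAO charges and bond orders are Wiberg bond orders in the IAO basis, at B3LYP-D3(BJ)/def2-SVP. The nitrogen end carries a charge of -0.33 e on N2 at the reactant end of the path and then a charge of -0.44 e on N2 at the transition state. The oxygen end carries a charge of -0.31 e on O7 at the reactant end of the path and then a charge of -0.43 e on O7 at the transition state. Along the carbon chain the saddle point has a bond order of 1.36 for C6-C9 and a bond order of 1.52 for C9-C5. Across the other end of the molecule it has a bond order of 1.53 for C1-O7 and a bond order of 2.38 for N2-C1. For the two bonds drawn as forming and breaking, the optimised structure has a bond order of 0.13 for N2-C5 and a bond order of 0.23 for O7-C6. N2-C5 has covered 13% of the way to its product bond order, and O7-C6 has covered 71% of the way to its product bond order. On average the two forming and breaking bonds stand at 42% of their change in bond order. The blind forecast that the transition state would be early does not hold: the transition state is central.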